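`CC(=O)[CH:4]=[N+:1]=[N-:3].C1COC([C:2]#[CH:9])O1`

Five atoms make up the ring in which the bonds change: C4, N1, N3, C2 and C9. Before anything can be said about them, the structures have to be on the table. The acetyl member is drawn as `CC(=O)[CH:4]=[N+:1]=[N-:3].C1COC([C:2]#[CH:9])O1>>CC(=O)[C@@H:4]1[N:1]=[N:3][C:2](C2OCCO2)=[CH:9]1`, the methyl member as `C[CH:4]=[N+:1]=[N-:3].C1COC([C:2]#[CH:9])O1>>C[C@H:4]1[N:1]=[N:3][C:2](C2OCCO2)=[CH:9]1`. Read across either drawing, C4-C9 forms and N3-C2 forms, and these two new bonds close the ring. C4-N1, drawn double on the left, drops to a single bond. C9-C2 is drawn triple on the left and double on the right. The partner `C#CC1OCCO1` stands in both reactions unchanged. What has been changed is the group on C4: acetyl in one member, methyl in the other. C4 gains a bond in this step, so the group sits on a reacting atom itself.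

What has to be known? How high is the barrier in each member, and how far apart are the two? What happens at C4, the atom that carries the group, and what at N3, an end of the other new bond? How evenly do the bonds change, and where does each step end? The drawings answer none of these questions.

Energy comes first. What follows is electronic energy at ωB97M-V/def2-TZVP on geometries from B3LYP-D3(BJ)/def2-SVP in the gas phase, with each barrier counted from the complex of the two partners, wherever nothing else is named. On the barrier itself, from the acetyl member to the methyl member the barrier in electronic energy above the complex of the two partners at ωB97M-V/def2-TZVP//B3LYP-D3(BJ)/def2-SVP in the gas phase goes down by 5.3 kcal/mol, from 21.8 kcal/mol to 16.5 kcal/mol.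

A barrier alone says nothing about what the atoms are doing at its top. The transition states need a look of their own. The bond orders are of Wiberg's kind, in the IAO basis and the charges are IAO charges, at B3LYP-D3(BJ)/def2-SVP. How far along the path does each one stand? The transition state is early in both members.

The group stands on C4. The bond to ask about next is C4-C9. What charge does C4 carry at that point? The charge on C4 at the transition state of the methyl member, -0.12 e, is more positive than that at the transition state of the acetyl member, -0.16 e. The other new bond is N3-C2. Does the charge on N3 differ between the members too? The charge on N3 at the transition state of the methyl member, -0.10 e, is more negative than that at the transition state of the acetyl member, -0.07 e. And what of C9 and C2, the two carbons of the unchanged partner, and of the progress of the two new bonds? The two members are about the same in the mean share of their change in bond order that the two forming bonds have made, the charge on C9 and the charge on C2, all at the transition state.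

Is the change shared evenly across the two new bonds? The synchronicity at the transition state of the acetyl member, 0.89, is larger than that at the transition state of the methyl member, 0.82. Where does each step end, once the ring has closed? The reaction energy in electronic energy between the minima at the two ends of the path at ωB97M-V/def2-TZVP//B3LYP-D3(BJ)/def2-SVP in the gas phase for the methyl member, -57.4 kcal/mol, is lower than that for the acetyl member, -46.2 kcal/mol.

One check remains: what does the level of the geometries give for the same two barriers? The acetyl member has a barrier of 20.3 kcal/mol in electronic energy above the complex of the two partners at B3LYP-D3(BJ)/def2-SVP in the gas phase for the acetyl member. The methyl member has a barrier of 15.5 kcal/mol in electronic energy above the complex of the two partners at B3LYP-D3(BJ)/def2-SVP in the gas phase for the methyl member.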